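`O=[S@:4]1[CH2:2][C:5](c2c(F)c(F)c(F)c(F)c2F)=[CH:6][CH2:8][O:3]1>>O=[S:4]=[O:3].Fc1c(F)c(F)c([C:5](=[CH2:2])[CH:6]=[CH2:8])c(F)c1F`

`O=[S@@:4]1[CH2:2][CH:5]=[CH:6][CH2:8][O:3]1>>O=[S:4]=[O:3].[CH2:2]=[CH:5][CH:6]=[CH2:8]`

One class holds both reactions shown: taken from left to right as drawn, either one is a retro-hetero-Diels-Alder loss of sulfur dioxide from a sultine to a diene.

The single change between the two structures lies on C5: the pentafluorophenyl member carries a pentafluorophenyl group there, and the hydrogen member carries a hydrogen atom. The left-hand side of each reaction holds one molecule, a ring of six atoms running S4, C2, C5, C6, C8, O3, with a double bond between C5 and C6 and an exocyclic oxygen on S4. The right-hand side holds two molecules: sulfur dioxide, built from S4, O3 and the exocyclic oxygen, and an open chain of the four carbons C2, C5, C6 and C8. In both reactions two bonds break, C2-S4 and C8-O3, and the ring is gone. The right-hand side joins no pair of atoms that stood unbonded on the left. C2-C5 rises to a double bond, as do C6-C8 and O3-S4, while C5-C6 drops to a single bond. The changed group stands on C5 on each side, an atom whose own bonds to C2 and C6 change order. On the left, C5 is next to C2, which is one end of a breaking bond, and two bonds from C8, an end of the other. On the right, C5 is an inner carbon of the chain, between the double bond to C2 and the single bond to C6.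

A reaction energy is, for both members, the difference between the separate, relaxed molecules of the two sides, left-hand side subtracted from right-hand side; reaction energies are ranked with their signs, the more negative being the lower, and not ranked at 1.0 kcal/mol or less apart; the four reaction energies are electronic energies, computed at B3LYP-D3(BJ)/def2-SVP; in the solvent model no structure is relaxed again: reactants and products stand as optimised in the gas phase. The reaction energies in the gas phase are 16.1 kcal/mol (the pentafluorophenyl member) and 14.4 kcal/mol (the hydrogen member); the hydrogen member's reaction energy is the lower of the two, by 1.7 kcal/mol. Taken in a conductor-like polarizable continuum model of acetonitrile, the reaction energy is 16.8 kcal/mol in the pentafluorophenyl member's case and 15.5 kcal/mol in the hydrogen member's; the hydrogen member's reaction energy is the lower of the two, by 1.3 kcal/mol. Subtracting the pentafluorophenyl member's reaction energy from the hydrogen member's gives the energy of a formal exchange: the hydrogen member's reaction forwards, the pentafluorophenyl member's backwards. Between the gas phase and the conductor-like model of acetonitrile the shifts in reaction energy are +0.7 kcal/mol for the pentafluorophenyl member, +1.1 kcal/mol for the hydrogen member; with its sign, the difference is -1.7 kcal/mol before and -1.3 kcal/mol after the change, 0.4 kcal/mol apart. From 221 reactions of this class 240 pairs were formed and counted: the median sizes are 0.6 kcal/mol for the shift of a reaction energy and 0.3 kcal/mol for the change of a difference; in eight pairs out of ten the change stays at 0.7 kcal/mol or less; a lower member can be named in the gas phase in 132 pairs: in the conductor-like model of acetonitrile the same member is lower in 120, the other in none, and the call is too close in 12; this pair was itself counted. For a pair of the class that was not counted, take the difference in the conductor-like model of acetonitrile to be its value in the gas phase: within 0.7 kcal/mol of that value eight times out of ten; in 120 of the 132 ranked pairs the lower member stays the same; for a single reaction energy the median shift is 0.6 kcal/mol, two times the difference's 0.3 kcal/mol or more; the 0.7 kcal/mol reflects how the differences scatter, not how accurate the continuum model is. This pair: a change of 0.4 kcal/mol in the difference, within the 0.7 kcal/mol that covers eight pairs in ten; in the gas phase as in the conductor-like model of acetonitrile, the lower reaction energy belongs to the hydrogen member.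

How often such an estimate holds was counted on some computed cases of the class; for further cases it may hold less often.

Oxidised sulfur needs a larger basis than def2-SVP. B3LYP-D3(BJ)/def2-SVP puts the gas-phase reaction energies too high: on the same geometries ωB97M-V/def2-TZVP gives +9.3 kcal/mol for the pentafluorophenyl member and +8.8 kcal/mol for the hydrogen member. By those values the two reaction energies are too close to rank. In acetonitrile, by the same solvent shifts as above, they become +10.0 kcal/mol for the pentafluorophenyl member and +9.9 kcal/mol for the hydrogen member, so there the two reaction energies are too close to rank.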